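Here is the step on the board: `C[c:2]1nc[cH:7][n:6][n:8]1.Cl[C:3]#[CH:9]>>C[c:2]1nc[cH:7][cH:9][c:3]1Cl.[N:6]#[N:8]`. Read the left side with me. The ring of `C[c:2]1nc[cH:7][n:6][n:8]1` has six atoms, three of them nitrogen. C2 carries a methyl group and is bonded to N8. C7 carries a hydrogen and is bonded to N6. N6 and N8 are bonded to each other, so the two nitrogens stand side by side between C2 and C7. The third ring nitrogen carries no label: it is bonded to C2 and to a ring carbon that is bonded to C7. Now the partner, `[CH:9]#[C:3]Cl`. It has a carbon-carbon triple bond, with a chlorine on C3 and a hydrogen on C9.

Turn to the right side. The ring of `C[c:2]1nc[cH:7][cH:9][c:3]1Cl` again has six atoms, and one of them is nitrogen. N6 and N8 have gone off as `[N:6]#[N:8]`. Reading both sides, C2-C3 forms and C7-C9 forms. C2-N8 breaks and N6-C7 breaks. The two carbons with a substituent, C2 and C3, become neighbours, and the two with a hydrogen, C7 and C9, become neighbours as well.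

The step drawn here, read from left to right, is a Diels-Alder reaction of a triazine or pyridazine with an alkyne in which dinitrogen leaves in the same kinetic step. From the saddle point the path followed at this level leads down to the aromatic ring and dinitrogen and passes the bicyclic adduct's geometry without stopping at a minimum.

Two conventions for what comes next. What follows is electronic energy at B3LYP-D3(BJ)/def2-SVP in the gas phase, with each barrier counted from the complex of the two partners, wherever nothing else is named. Bond orders are Wiberg bond orders in the IAO basis.

Now walk the path from the reactant end. Where does the transition state lie? In the calculation, 18% of the stretch of the path in which the bonds change lies before the transition state. How far have the four bonds changed at that saddle point? The four forming and breaking bonds have made 19% of their change in bond order at the transition state, on average: by that measure (under 40% early, over 60% late) it is early; where it lies on the way, in per cent of the stretch, is another measure. How high is that saddle point? The calculation gives a barrier of 26.3 kcal/mol at B3LYP-D3(BJ)/def2-SVP in the gas phase, in electronic energy, above the complex of the two partners. Beside it stands a barrier of 29.2 kcal/mol at ωB97M-V/def2-TZVP//B3LYP-D3(BJ)/def2-SVP in the gas phase, in electronic energy, above the complex of the two partners.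

Now fix your eyes on C2 and C3, and on C7 and C9. At 25% of the stretch of the path in which the bonds change, the electronic energy at B3LYP-D3(BJ)/def2-SVP in the gas phase is 23.1 kcal/mol above the complex of the two partners, with C2-C3 at 2.21 Å (bond order 0.42), C7-C9 at 1.95 Å (0.57), C2-N8 at 1.41 Å (1.15), N6-C7 at 1.41 Å (1.14).

Do the four bonds change together or one after the other? Along the path C2-C3 changes before C2-N8, and along the path C7-C9 changes before N6-C7. Along the path N6-C7 and C2-N8 change together. The path runs in two stages through a single transition state, with no minimum between them.

Turn now to C2-N8 and N6-C7, the two bonds that tie N6 and N8 into the ring. At 97% of the stretch of the path in which the bonds change, the electronic energy at B3LYP-D3(BJ)/def2-SVP in the gas phase is 70.6 kcal/mol below the complex of the two partners, with C2-C3 at 1.42 Å (bond order 1.27), C7-C9 at 1.41 Å (1.37), C2-N8 at 2.24 Å (0.11), N6-C7 at 2.27 Å (0.10). The point at 97% of that stretch is not the path's end: its energy stands 32.7 kcal/mol above the minimum at the product end of the path. For the step as drawn, you have a reaction energy of -103.3 kcal/mol at B3LYP-D3(BJ)/def2-SVP in the gas phase, in electronic energy, between the minima at the two ends of the path.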